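Read the groups off the drawing: `CC(C)[C@H:7](C(F)F)[C:4](=O)[CH:9]=[N+:5]=[N-:1]>>CC(C)[C@H:7](C(F)F)[CH:9]=[C:4]=O.[N:5]#[N:1]`. The step drawn here, read from left to right, is a Wolff rearrangement. C7 is a stereocentre carrying an isopropyl group, a difluoromethyl group, one hydrogen and the carbonyl carbon C4. C4 holds the ketone oxygen and is joined on its other side to C9, which bears one hydrogen and the diazo group, with N5 bonded to C9 and formally positive, and N1 at the end of the group and formally negative. The left side is a single molecule, the diazo ketone `CC(C)[C@@H:7]([C:4](=O)[CH:9]=[N+:5]=[N-:1])C(F)F`. The right side has two molecules: the ketene `CC(C)[C@@H:7]([CH:9]=[C:4]=O)C(F)F` and molecular nitrogen, `[N:5]#[N:1]`. C9-N5 breaks, and the two nitrogen atoms leave as one molecule. N5-N1, drawn double in the diazo group, stands as a triple bond in that molecule. C7-C4 breaks and a new bond, C7-C9, forms, which moves C7 with its groups from one carbon to its neighbour. C4-C9, a single bond on the left, rises to a double bond, and C4 carries double bonds to both C9 and its oxygen. The drawing gives C7 the same handedness on both sides, with C9 in the place that C4 held. The two formal charges of the diazo group are absent on the right, where each molecule is neutral. A reaction energy here is the product side's energy less the reactant side's, taken between the separate, relaxed molecules of the two sides; a single level serves throughout, B3LYP-D3(BJ)/def2-SVP in the gas phase, for geometries and harmonic frequencies too; the class is one in which one molecule becomes two; 298.15 K, every species an ideal gas at 1 atm. The correction of this step is -13.4 kcal/mol: its reaction energy is -21.6 kcal/mol in electronic energy and -35.0 kcal/mol in free energy. One molecule ends as two, so vibration has turned into free motion: the entropy term alone comes to -11.4 kcal/mol; the rest of the correction, -2.0 kcal/mol, is zero-point energy and thermal enthalpy. Whatever the class, over 8,144 computed steps in which one molecule becomes two, the largest with 24 non-hydrogen atoms, the median of the corrections is -15.1 kcal/mol and four in five fall between -17.1 kcal/mol and -13.3 kcal/mol; where no class is known, take 15.1 kcal/mol off the electronic reaction energy and keep a margin of 2.0 kcal/mol. That margin comes from the steps counted, most of which lose a small molecule, and does not hold for every class: many steps that split a molecule take off about 18 kcal/mol. -12.7 kcal/mol is the median correction of 110 counted steps of this one class; four in five of them lie from -13.3 kcal/mol to -12.1 kcal/mol; this step's own correction lies under that range. The finer rule puts the reaction energy in free energy of a further step of the class at its electronic reaction energy less 12.7 kcal/mol, margin 0.6 kcal/mol, that range's farthest reach from its median; such a margin covers the correction alone and says nothing of how accurate either reaction energy is. Worked on this step, the rule by the count of molecules gives -36.7 kcal/mol; computed: -35.0 kcal/mol; 1.7 kcal/mol apart, inside the count's margin of 2.0 kcal/mol. With the class's median instead, -21.6 kcal/mol less 12.7 kcal/mol makes -34.3 kcal/mol, 0.7 kcal/mol away from the computed -35.0 kcal/mol, outside the class's margin of 0.6 kcal/mol; on this step the class's rule is the closer of the two. This step's electronic reaction energy is better taken from ωB97M-V/def2-TZVP, which on the same geometries gives -33.1 kcal/mol.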